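`C[Si:2](C)(C)[C:6](c1ccoc1)=[O:9]`

Si2-O9 forms and Si2-C6 breaks in `C[Si:2](C)(C)[C:6](c1ccoc1)=[O:9]>>C[Si:2](C)(C)[O:9][C:6]c1ccoc1`. The step drawn here, read from left to right, is a 1,2-shift of silicon from carbon to oxygen in an acylsilane. On the left, C6 is a carbonyl carbon with three partners. O9 is joined to it by a double bond and has no other partner. Si2 is joined to it by a single bond, and Si2 carries three methyl groups, a trimethylsilyl group. The third partner of C6 is a furan ring. A furan ring has five atoms, four carbons and one oxygen. C6 is bonded to a ring carbon that has no bond to the ring oxygen, a carbon flanked by two other ring carbons. On the right stands a carbene that carries a silyl ether oxygen. C6-O9 drops to a single bond. O9 now has two partners, Si2 and C6, and is the link between the trimethylsilyl group and the carbene carbon. C6 has two bonds in this drawing, one to O9 and one to the furan ring, with no hydrogen on it. A reaction energy is the difference between the reactant and the product, each at its lowest located minimum; the geometries come from B3LYP-D3(BJ)/def2-SVP and stay the same at both levels; electronic energies in the gas phase are used throughout. The reaction energy of this step is 28.7 kcal/mol at B3LYP-D3(BJ)/def2-SVP, 22.4 kcal/mol at ωB97M-V/def2-TZVP; the shift is -6.3 kcal/mol. Within the class, over 105 counted steps, the median shift is -6.6 kcal/mol, with eight of ten between -6.9 kcal/mol and -6.3 kcal/mol; this step, one of those counted, lies at the upper end of that span. With a further step of this class in hand, its reaction energy at B3LYP-D3(BJ)/def2-SVP less 6.6 kcal/mol stands for the one at ωB97M-V/def2-TZVP, with a margin of 0.3 kcal/mol, as far as that span reaches from the median; what the margin covers is the shift's spread among the counted steps, not the error of either level. This step by the rule: 28.7 kcal/mol less 6.6 kcal/mol comes to 22.1 kcal/mol, against 22.4 kcal/mol at ωB97M-V/def2-TZVP, 0.3 kcal/mol away, inside the margin.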